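`N#C[C:6]1=[CH:5]C[CH:1]=[CH:8]1.N#C[C:9]#[CH:7]>>N#C[C:6]1=[CH:8][C@H:1]2C[C@@H:5]1[C:9](C#N)=[CH:7]2`

`C[C:6]1=[CH:5]C[CH:1]=[CH:8]1.N#C[C:9]#[CH:7]>>C[C:6]1=[CH:8][C@@H:1]2C[C@H:5]1[C:9](C#N)=[CH:7]2`

As drawn, from left to right, either reaction is a Diels-Alder reaction with an alkyne as the dienophile.

The alkyne stays the same in the cyano member and the methyl member: a carbon-carbon triple bond, C9-C7, with a cyano group on C9 and a hydrogen on C7. The other partner in both is a cyclopentadiene, a five-membered carbon ring with the double bonds C5-C6 and C8-C1 joined through the single bond C6-C8. An unlabelled methylene carbon closes the ring between C5 and C1.

Two new bonds form, C5-C9 and C1-C7, joining the ends of the diene to the two alkyne carbons. No bond breaks outright. C5-C6 and C8-C1 drop to single bonds, C6-C8 rises to a double bond, and C9-C7 goes from a triple to a double bond.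

The one change between the members is the group on C6: a cyano group in the cyano member, a methyl group in the methyl member. C6 is an inner carbon of the diene and takes no new bond to the alkyne. It stands directly next to C5, the atom that bonds to C9.

Each product is a norbornadiene. The methylene carbon is now the bridge between C5 and C1, which are also linked through C6 and C8 and through C9 and C7.

A barrier means, for both members, the height above the separated molecules; a gap is called only where it is larger than 1.0 kcal/mol; electronic energy and the level B3LYP-D3(BJ)/def2-SVP apply to every barrier here; the energies in both media rest on the geometries optimised in the gas phase. For the cyano member the barrier in the gas phase is 12.7 kcal/mol, for the methyl member it is 10.1 kcal/mol; between the two lies a gap of 2.6 kcal/mol, the methyl member being the lower. In a conductor-like polarizable continuum model of acetonitrile one finds a barrier of 11.6 kcal/mol for the cyano member and of 9.4 kcal/mol for the methyl member; the methyl member's is the lower by 2.2 kcal/mol. The cyano member's barrier moves by -1.1 kcal/mol from the gas phase to the conductor-like model of acetonitrile, the methyl member's by -0.7 kcal/mol; the methyl member's barrier less the cyano member's makes a gap of -2.6 kcal/mol before the change and of -2.2 kcal/mol after, a move of 0.4 kcal/mol. With 89 pairs of 121 reactions of this class counted, the sizes of the moves have these medians: 0.9 kcal/mol for a barrier, 0.4 kcal/mol for a gap; for eight of ten gaps the move is 0.9 kcal/mol or less; where the gap is called in the gas phase, in 55 pairs, the order holds in the conductor-like model of acetonitrile in 51, turns in none and is too close to call in 4; the count takes in this pair too. For a further pair of this class, the gap in the gas phase stands for the gap in the conductor-like model of acetonitrile, give or take 0.9 kcal/mol in eight cases of ten; against a gap's 0.4 kcal/mol, a barrier's own median move is 0.9 kcal/mol: twice as much or more; none of these numbers says how accurate the continuum model is. With 0.4 kcal/mol, the move of this pair's gap lies within the allowance of 0.9 kcal/mol; the order of the two holds, with the methyl member the lower in the gas phase as in the conductor-like model of acetonitrile.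

How often such an estimate holds was counted on some computed cases of the class; for further cases it may hold less often.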